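`C[C@@H]1[CH2:3][C@@H:7]1[C@@H:1](C)[OH:9]`

Which of H9-H3, C3-H3, C1-C7 and O9-H9 have to be made, and which broken, in `C[C@@H]1[CH2:3][C@@H:7]1[C@@H:1](C)[OH:9]>>C[CH:1]=[O:9].CC1[CH:3]=[CH:7]1.[H][H]`?

A hydrogen-hydrogen bond forms, a carbon-carbon bond breaks, a carbon-hydrogen bond breaks, a hydrogen-oxygen bond breaks, a carbon-carbon single bond becomes a double bond and a carbon-oxygen single bond becomes a double bond: this pattern the step shares with the other members of its class, steps that start from one molecule, all from two public data sets, all recomputed at one level. The class takes in which changing bonds share an atom and leaves out all else in a structure; in size the members go up to 8 non-hydrogen atoms.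

What does the one starting molecule carry at its reacting atoms? It is an alcohol built on a cyclopropane ring. C3 is the methylene carbon of that ring, and H3 is one of its two hydrogens. C7, its neighbour in the ring, bears one hydrogen and the side chain through C1-C7. C1 bears a methyl group, a hydrogen and the hydroxyl group, in which O9 carries H9. The remaining ring carbon bears a methyl group and a hydrogen.

Which atoms are drawn into the change? Six: H9, H3, C3, C7, C1 and O9. At the saddle point these reacting atoms form a ring of six atoms, in which H9 and H3 are the neighbours that become bonded.

What is new on the far side? One molecule becomes three. H9-H3 forms and stands as dihydrogen. C1-C7 breaks and parts the side chain from the ring. C1-O9 rises to a double bond, which makes acetaldehyde, with C1 bearing its methyl group and its hydrogen. C7-C3 rises to a double bond inside the three-membered ring, which makes a methylcyclopropene, with one hydrogen on C3 and one on C7.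

One level throughout, B3LYP-D3(BJ)/def2-SVP, geometries and harmonic frequencies included; 298.15 K, an ideal gas at 1 atm; in this class one molecule passes through the saddle point; each barrier is taken from the minimum at the reactant end of the path. To reach a free energy of activation the electronic barrier is corrected for zero-point energy, for thermal enthalpy and, through minus the temperature times its change, for entropy. This step's barrier: 97.8 kcal/mol in electronic energy, 88.4 kcal/mol in free energy; the correction is -9.4 kcal/mol. Taken alone the entropy term amounts to -0.7 kcal/mol; with one molecule, translation is kept and rotation nearly so, and what changes is vibration. 41 steps of the class are counted: their median correction is -7.5 kcal/mol, and four of five run from -8.7 kcal/mol to -5.5 kcal/mol; this step's correction lies under that range. For a further step of the class: its electronic barrier less 7.5 kcal/mol, margin 2.0 kcal/mol: enough in at least four of five counted steps. On this step the rule predicts 90.3 kcal/mol, the calculation finds 88.4 kcal/mol, 1.9 kcal/mol away, inside the margin; the margin is the greater distance from the median to an end of the range, so a step past the end nearer the median may still fall inside it. This step's electronic barrier is better taken from ωB97M-V/def2-TZVP, which on the same geometries gives 106.2 kcal/mol.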